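An alkyl group walking from one carbon to another: that was the forecaster's first thought on seeing `C=[C:6]=[N:8][NH:4][CH2:5][CH:3](C)C` beside `C=[C:6](/[N:8]=[NH+:4]\[CH2-:5])[CH:3](C)C`. I start where it started and keep the structures in front of me.

What do I read off the drawing? C3 carries two methyl groups and is bonded to the methylene carbon C5. C5 is bonded to N4, N4 to N8, N8 to C6. C6 stands in the middle of a cumulated unit, with a terminal methylene carbon on its other side. In the product C3 is attached to C6. So C3-C5 breaks. And C3-C6 forms. N8-C6 drops from a double to a single bond, and N4-N8 rises from a single to a Z double bond. The drawn product has a formal negative charge on C5 and a formal positive charge on N4. That is all the drawing tells me. I commit to that and move on.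

Now the forecaster's reasoning, kept short. The forecaster pictured C3 bridging C5 and C6 at the saddle point, with both partial bonds expected to be long. It reasoned that a saturated carbon should be a poor migrating group. The forecaster thought a branched carbon would make the bridging worse still. The forecaster argued that the electron pair of the breaking bond would stay on C5, and it thought the charge there would be only partly compensated by N4. The forecaster concluded that the charge-separated product should lie above the reactant. From there it inferred that the transition state should look like the product, that is, late. The forecaster expected the leaving bond to be stretched and the forming bond to be already fairly short. It guessed that the two partial bonds would be of roughly comparable length, with the forming one expected to be slightly the shorter. The forecaster reasoned that C6 would be the better acceptor, mistakenly calling it trigonal when in the reactant it is linear. For the barrier it expected a very high value, of the kind it thought typical for alkyl shifts that create charge separation.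

I turn to the calculation. Geometry comes before energy. I need reference lengths. The optimised structures have C3-C5 measuring 1.54 Å at the reactant end of the path and C3-C6 measuring 1.54 Å at the product end of the path. Those are the two ordinary bonds of C3, one on each side of the step.

At the saddle point I take the forming bond. The optimised geometry has C3-C6 measuring 2.15 Å at the transition state. The forecast of 2.10 Å for C3-C6 was 0.05 Å too short, which counts as a hit.

Then the breaking bond. Here I find C3-C5 measuring 2.24 Å. On this distance, the forecast of 2.15 Å for C3-C5 was 0.09 Å too short, which counts as a hit.

Lengths are one view. Bond orders are another. A convention before I use them: by bond order is meant the Wiberg bond order in the IAO basis, by charge the IAO charge, at B3LYP-D3(BJ)/def2-SVP. The saddle point shows C3-C6 with a bond order of 0.42 at the transition state and C3-C5 with a bond order of 0.43. The chain between the two carbons responds as well, with C5-N4 with a bond order of 1.30 and N8-C6 with a bond order of 1.57.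

How many stages does the path have? Along the path the bonds change in one stage.

How far along is the saddle point? For the pair of bonds at C3, the two forming and breaking bonds have made 50% of their change in bond order on average at the transition state. As to the place of the saddle point on the path, the blind forecast that the transition state would be late does not hold: the saddle point is central.

Now the energies. I fix the convention: unless something else is named, an energy here is an electronic energy at ωB97M-V/def2-TZVP on geometries from B3LYP-D3(BJ)/def2-SVP in the gas phase, and a barrier is counted from the minimum at the reactant end of the path. The two ends of the path are separated by a reaction energy in electronic energy between the minima at the two ends of the path at ωB97M-V/def2-TZVP//B3LYP-D3(BJ)/def2-SVP in the gas phase that comes to 16.2 kcal/mol.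

What does the climb cost? I check the other functionals. The geometry level itself yields a 62.3 kcal/mol barrier in electronic energy above the minimum at the reactant end of the path at B3LYP-D3(BJ)/def2-SVP in the gas phase. A second functional returns a 65.7 kcal/mol barrier in electronic energy above the minimum at the reactant end of the path at M06-2X/def2-TZVP//B3LYP-D3(BJ)/def2-SVP in the gas phase. The reference value is a 65.3 kcal/mol barrier in electronic energy above the minimum at the reactant end of the path at ωB97M-V/def2-TZVP//B3LYP-D3(BJ)/def2-SVP in the gas phase. The blind forecast of 62.0 kcal/mol for the barrier in electronic energy above the minimum at the reactant end of the path at ωB97M-V/def2-TZVP//B3LYP-D3(BJ)/def2-SVP in the gas phase was 3.3 kcal/mol too low.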